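Labelled atoms before anything else, starting from `O=C[c:7]1[nH][cH:13][n:9][cH:2]1>>O=C[C@:7]12N[C@H:13]1[N:9]=[CH:2]2`, the first reaction. The molecule on the left is an imidazole with a formyl group: a five-membered ring of two nitrogens and three carbons, with the aldehyde on one ring carbon. That carbon is C7. It is bonded to the formyl carbon, to the ring nitrogen that carries a hydrogen, and to C2. C2 is a ring carbon with one hydrogen, and it stands between C7 and N9. N9 is the bare ring nitrogen, with no hydrogen on it, bonded to C2 and to C13. C13 is the ring carbon between the two nitrogens, again with one hydrogen. Going round: C7, the unlabelled nitrogen, C13, N9, C2, back to C7. Written with localised double bonds, the ring has one between C7 and C2 and one between N9 and C13.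

Now the changes. On the left C7 and C13 are not bonded; the unlabelled nitrogen stands between them. The new bond runs straight across the ring: C7-C13 forms. C7-C2 drops to a single bond. N9-C13 drops to a single bond. C2-N9 rises to a double bond. So the structure on the right has its one ring double bond between C2 and N9. What is there at the end that was not there at the start is a fused pair of small rings sharing the edge C7-C13. One is a three-membered ring of C7, C13 and the unlabelled nitrogen. The other is a four-membered ring of C7, C13, N9 and C2. All five links of the old ring are still present, and the new bond adds a sixth. C7 and C13 are drawn as stereocentres on the right. The formyl group stays on C7 untouched. No hydrogen changes its atom: one stays on the formyl carbon, one on the unlabelled nitrogen, one on C2, one on C13.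

Next drawing: `C[C@H:6]1C[CH:5]=[CH:10][C@H:8]1[OH:4]>>C[C@H:6]1C[CH2:5][C@H:10]1[CH:8]=[O:4]`, the second reaction. The molecule on the left is a cyclopentene with a methyl group and a hydroxyl group on neighbouring ring carbons. C6 is the ring carbon with the methyl group. C8 is bonded to C6 and carries the hydroxyl group, whose oxygen is O4 and whose hydrogen is H4. C6 and C8 are both drawn as stereocentres. C10 and C5 are the two ends of the ring double bond. C10 is bonded to C8, and C5 is bonded to an unlabelled methylene, which closes the ring back to C6. Going round: C6, the methylene, C5, C10, C8, back to C6.

Six bonds change here. C6-C8 breaks. C6-C10 forms. The ring on the right is therefore C6, the methylene, C5 and C10, a four-membered ring, and C8 now stands outside it as a substituent on C10. C8-O4 rises to a double bond. O4-H4 breaks. C5-H4 forms. C5-C10 drops to a single bond. So the hydroxyl group has become an aldehyde, with C8 keeping its own hydrogen, and H4 has moved from the oxygen to C5, which ends as a second methylene. The ring double bond is gone, and the one double bond left on the right is the carbon-oxygen bond of the aldehyde. The methyl group stays on C6, and the stereocentres on the right are C6 and C10. In the second reaction's saddle point the reacting atoms form a ring of six atoms.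

Now the two drawings next to each other. Each molecule has seven heavy atoms. Both start from a five-membered ring, both end with a four-membered ring, and both end with an aldehyde. The aldehyde is there from the start in the first reaction and new in the second. The first reaction has two ring nitrogens and ends with two fused rings; the second has an all-carbon ring with a methyl group and ends with one ring. The first reaction makes one new bond and keeps every link it started with; the second forms two bonds and breaks two. Counting bonds to hydrogen off the drawings gives four on each side of the first reaction and ten on each side of the second.

Laying the two drawings side by side, in the second reaction a hydrogen is among the atoms whose bonds form or break, in the first reaction none is; both start from one molecule and end as one; the two are paired because their electronic barriers lie within 5.0 kcal/mol, their heavy atoms within three, they share no molecule and are not of one class.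

The level is ωB97M-V/def2-TZVP on geometries from B3LYP-D3(BJ)/def2-SVP in the gas phase throughout; each barrier is counted from the minimum at the reactant end of the path. Temperature 298.15 K; zero-point and thermal terms from a frequency calculation at B3LYP-D3(BJ)/def2-SVP.

The first reaction's barrier in kcal/mol: electronic energy 95.1; with zero-point energy 92.3; enthalpy 92.3; free energy (harmonic, 1 atm) 92.2; free energy (low modes after Grimme, 1 M) 92.2.

From electronic energy to free energy, the second reaction's barrier in kcal/mol reads 95.6 (electronic energy), 91.5 (zero-point energy added), 91.3 (enthalpy), 91.7 (free energy, harmonic, 1 atm), 91.6 (free energy, low modes after Grimme, 1 M).

From 1 atm to 1 M neither free-energy barrier moves: in each reaction one species becomes one saddle point. The low modes' treatment after Grimme moves the first reaction's barrier by 0.0 and the second's by -0.1 kcal/mol in the last step, apart from the standard state.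

The two barriers lie within 1.0 kcal/mol of each other at both ends of the series, in electronic energy and in free energy (low modes after Grimme, 1 M). Zero-point energy gives +1.3, the step to enthalpy +0.2, the step to free energy -0.5 and the last step +0.1 kcal/mol to the first reaction's barrier less the second's: in sum +1.1 kcal/mol, from -0.5 kcal/mol in electronic energy to +0.6 kcal/mol in free energy (low modes after Grimme, 1 M); a plus raises the first reaction's barrier against the second's. Of the four steps zero-point energy moves the gap most; that step leads in 74 of every 100 pairs of this kind (a hydrogen at the changing bonds in one reaction alone; both from one molecule to one) drawn as this one is, computed alike, in which one step leads at all. Zero-point energy shifts the second reaction's barrier by -4.1 and the first reaction's by -2.8 kcal/mol; 1.3 kcal/mol lies between the two steps, and the lower one is the second reaction's.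

The bond O4-H4 is the hydroxyl bond of the second reaction, and it stands outside the ring, on the oxygen that C8 carries. The first reaction has four modes above 2,500 cm-1 in the reactant and four at the saddle point; the second has ten and nine; in both the first count equals the number of bonds to hydrogen atoms; in the second reaction one bond to hydrogen breaks, O4-H4, and one such mode is missing at the saddle point; in the first reaction none breaks and none is missing.

With the stretches of the bonds to hydrogen in the ring closure and the ring contraction set apart from everything else, the first reaction's zero-point step has -0.5 from the modes above 2,500 cm-1 and -2.3 kcal/mol from all other modes together, the second's -5.5 and +1.4 kcal/mol: the part of the modes above 2,500 cm-1 is the lower in the second reaction, by 5.0 kcal/mol.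

For our two ring reactions, as in 79 of 100 pairs of this kind, the reaction with a hydrogen among the atoms whose bonds form or break has the lower zero-point step; this share is counted over all pairs of the kind, and asks only which zero-point step is the lower. The modes above 2,500 cm-1 are the stretches of the bonds to hydrogen; in the second reaction the hydrogen whose bond breaks has no such stretch at the saddle point, and that stretch's zero-point energy comes off the barrier; the modes above 2,500 cm-1 put 5.0 kcal/mol between the two zero-point steps, and all other modes together take back 3.7 kcal/mol of it.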